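I start with what is drawn: `C[c:11]1[n:1][n:2][cH:10][n:8][n:6]1.CC(C)(C)[C:5]#[CH:9]>>CC(C)(C)[C:5]1=[CH:9][C@@H:10]2[N:2]=[N:1][C@@:11]1(C)[N:6]=[N:8]2`. C11 carries a methyl group. C10 carries a hydrogen. C11 and C10 lie in one ring. I count six atoms in the ring of `C[c:11]1[n:1][n:2][cH:10][n:8][n:6]1`, four of them nitrogen. C11 has N1 and N6 as neighbours. C10 has N2 and N8 as neighbours. In `[CH:9]#[C:5]C(C)(C)C` the triple bond runs between C5 and C9. C5 carries a tert-butyl group. C9 carries a hydrogen. Now I commit to the bonds. C11-C5 forms. C10-C9 forms. On the right, C5-C9 is drawn as a double bond. N1-N2 and N6-N8 are drawn as double bonds there too.

As drawn, from left to right, this step is a Diels-Alder reaction of an azine with an alkyne.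

The forecaster reasoned that both new bonds would form through a single transition state. The forecaster argued that the alkyne had no strong donor group to drive a zwitterionic path. It expected one stage and no hidden intermediate. The forecaster expected C10-C9 to run ahead of C11-C5. It reasoned that C9 would be the more nucleophilic end of the alkyne and that C9 and C10 would meet freely. C11-C5 should lag because of the tert-butyl group on C5 and the methyl group on C11. The forecaster judged that forming two strong carbon-carbon bonds would release much energy, so the transition state should lie early. The forecaster thought that an unactivated alkyne would be a poor partner for this ring and that the tert-butyl group would add to the cost. It inferred a barrier from those costs.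

Enough of that. Now I walk the path from the left side of the drawing. I need a convention for the numbers. Energies are given in electronic energy at B3LYP-D3(BJ)/def2-SVP in the gas phase and a barrier is counted from the complex of the two partners, unless something else is named. By bond order is meant the Wiberg bond order in the IAO basis, by charge the IAO charge.

I look at C11-C5 and C10-C9. Once 1% of the stretch of the path in which the bonds change lies behind, the electronic energy at B3LYP-D3(BJ)/def2-SVP in the gas phase has come to 17.2 kcal/mol above the complex of the two partners; C11-C5 measures 2.87 Å (bond order 0.04), C10-C9 measures 2.48 Å (0.07).

I go to the saddle point next. Where does the transition state lie? The transition state lies at 36% of the stretch of the path in which the bonds change.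

I read C11-C5 and C10-C9 there. Once 36% of the stretch of the path in which the bonds change lies behind, the electronic energy at B3LYP-D3(BJ)/def2-SVP in the gas phase has come to 27.7 kcal/mol above the complex of the two partners; C11-C5 measures 2.54 Å (bond order 0.22), C10-C9 measures 1.99 Å (0.42).

Do the two bonds change together or one after the other? C10-C9 reaches half of its change at 41% of the stretch of the path in which the bonds change. C11-C5 reaches half of its change at 59% of that stretch. The blind forecast that C10-C9 would change before C11-C5 along the path holds: along the path C11-C5 lags behind C10-C9.

On the position of the saddle point, the blind forecast that the transition state would be early holds: early or late is judged here by the bond orders: on average the two forming bonds have come 31% of their way at the transition state (early under 40%, late over 60%), which makes it early; the place on the way, in per cent of the stretch, is a second measure.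

How many stages does the path have? The blind forecast that the path would run in one stage holds: the path has a single stage.

How high is the climb? I get a 30.1 kcal/mol barrier above the complex of the two partners, in electronic energy at ωB97M-V/def2-TZVP//B3LYP-D3(BJ)/def2-SVP in the gas phase. Beside it stands a 27.7 kcal/mol barrier above the complex of the two partners, in electronic energy at B3LYP-D3(BJ)/def2-SVP in the gas phase. The blind forecast of 22.0 kcal/mol for the barrier in electronic energy above the complex of the two partners at B3LYP-D3(BJ)/def2-SVP in the gas phase lies 5.7 kcal/mol under the calculated value.

Last, at 36% of the stretch of the path in which the bonds change, the path is not yet at its end: the energy there lies 55.0 kcal/mol above the minimum at the product end of the path. I close with a reaction energy of -27.3 kcal/mol between the minima at the two ends of the path, in electronic energy at B3LYP-D3(BJ)/def2-SVP in the gas phase.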